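Notes to self on this one, structures first: `[CH3:7][OH:6].FC(F)[C:5](C(F)(F)F)=[O:3]>>[CH2:7]=[O:6].FC(F)[C@@H:5](C(F)(F)F)[OH:3]`. On the ketone side, the carbonyl carbon C5 carries a difluoromethyl group and a trifluoromethyl group, and O3 is doubly bonded to it. C5 bears no hydrogen, and O3 bears none either. All five fluorines sit one carbon away from C5, on the two groups flanking it. The difluoromethyl carbon has one hydrogen of its own, unlabelled and outside the change. The other molecule is methanol: C7 bears three hydrogens, one of them H7, and O6 bears H6.

As drawn, from left to right, this step is an uncatalysed transfer of two hydrogens from an alcohol to a carbonyl group.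

Methanol gives up two hydrogens from neighbouring atoms, C7 and O6. The ketone takes them on its own neighbouring pair, C5 and O3. Two bonds form, H7-C5 and H6-O3. Two bonds break, H7-C7 and O6-H6. As labelled, H7 passes from carbon to carbon and H6 from oxygen to oxygen. C7-O6 rises to a double bond, and C5-O3 drops to a single bond. The two unnamed hydrogens on C7 stay in place. That leaves formaldehyde on one side, with C7 as its methylene end and O6 as its carbonyl oxygen. On the other side, C5 now bears the former H7, the hydroxyl oxygen O3 with the former H6, and the two fluorinated groups. C5 is a stereocentre in this alcohol, drawn as one configuration.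

Electronic energies in the gas phase, barriers from the separated molecules; both levels on geometries from B3LYP-D3(BJ)/def2-SVP. From B3LYP-D3(BJ)/def2-SVP to B3LYP-D3(BJ)/def2-TZVP this step's barrier goes from 13.4 kcal/mol to 20.1 kcal/mol: by +6.7 kcal/mol. In its class, 92 steps computed alike, the same change comes to +5.5 kcal/mol in the median and to between +4.6 kcal/mol and +6.2 kcal/mol in eight of ten: this step lies over the upper end of that span. A next step of this class computed alike: its barrier at B3LYP-D3(BJ)/def2-SVP plus the class's median, give or take 0.9 kcal/mol, is what to expect at B3LYP-D3(BJ)/def2-TZVP: it held in eight of ten or more of these steps. For this step the sum did not come within the allowance: 18.9 kcal/mol, 1.2 kcal/mol from its barrier at B3LYP-D3(BJ)/def2-TZVP; without the median added the miss is 6.7 kcal/mol; this step is one of the 92 steps counted.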